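`[H]/N=[CH:6]/[N+:1]([N-:4]C)=[CH2:2]`

A methyl group sits on N4 and a carbon bearing an imine group, C6, sits on N1 in the reaction `[H]/N=[CH:6]/[N+:1]([N-:4]C)=[CH2:2]>>[H]/N=[CH:6]/[N:4](C)[N:1]=[CH2:2]`. The steps of its class are taken from two public data sets and computed anew: those in which the same pattern of bonds between the same elements forms, breaks and changes in order. The reactant is an overall neutral molecule with two formal charges on neighbouring nitrogens, a positive one on N1 and a negative one on N4. N1 has three neighbours: C2, joined to it by a double bond, and C6 and N4, each joined to it by a single bond. C2 is a methylene end with two hydrogens. N4 has two neighbours, N1 and the carbon of its methyl group. C6 bears one hydrogen and is joined by a double bond to a nitrogen that carries a hydrogen of its own, and this imine unit is drawn alike in reactant and product. One bond breaks and one forms: the C6-N1 bond breaks, and the N4-C6 bond forms. C6 thus passes from N1 to the neighbouring nitrogen N4, with its hydrogen and its imine unit. The nitrogen-nitrogen bond between N1 and N4 stays in place, no bond to hydrogen takes part, and the methyl group remains on N4. The C2-N1 bond is drawn as a double bond on both sides of the arrow. All atoms of the product are free of formal charge, and its new bond joins N4 to C6: N4 bears the methyl group, C6 and N1, while N1 bears N4 and C2. Counted from the minimum at the reactant end of the path: electronic energies, gas phase, geometries from B3LYP-D3(BJ)/def2-SVP throughout. At M06-2X/def2-TZVP this step's barrier is 35.0 kcal/mol, at ωB97M-V/def2-TZVP 35.9 kcal/mol: a move by +0.9 kcal/mol. Eight of ten of the 59 steps of its class computed alike show a move between -1.8 kcal/mol and +0.6 kcal/mol, with a median of -0.1 kcal/mol: this step lies over the upper end of that span. A small median move, -0.1 kcal/mol: what counts on a next step of this class computed alike is the allowance, 1.7 kcal/mol around the barrier at M06-2X/def2-TZVP with the median added: it held in eight of ten or more of these steps. This step's own sum, 34.9 kcal/mol, misses its barrier at ωB97M-V/def2-TZVP by 1.0 kcal/mol: within the allowance; the allowance is the longer of the span's two sides, so a step beyond the span's nearer end can still lie within the allowance; without the median added the miss is 0.9 kcal/mol; this step is one of the 59 steps counted.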